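Read across `Clc1ccccc1[C:4]#[N+:7][O-:3].CS[CH:2]=[CH2:9]>>CS[C@@H:2]1[C:4](c2ccccc2Cl)=[N:7][O:3][CH2:9]1`, the bonds to be made are C4-C2 and O3-C9, and the bonds whose order changes are C4-N7, C2-C9 and O3-N7. The step drawn here, read from left to right, is a 1,3-dipolar cycloaddition of a nitrile oxide to an alkene.

The nitrile oxide `[O-:3][N+:7]#[C:4]c1ccccc1Cl` carries its three reacting atoms in a chain: C4 is triple-bonded to N7, and N7 is singly bonded to O3. As drawn, N7 has a formal positive charge and O3 a formal negative charge. Beyond that chain, C4 bears a benzene ring, and that ring has a chlorine atom on the carbon next to the one attached to C4. The partner `[CH2:9]=[CH:2]SC` has two reacting atoms, joined by the double bond C2-C9. C2 bears one hydrogen and a methylthio group, attached through sulfur; C9 is a methylene end with two hydrogens. The labels pair the two molecules in one way: C4 with C2, the carbon that carries sulfur, and O3 with C9, the methylene end. In this one step C4-N7 drops to a double bond and C2-C9 drops to a single bond. O3-N7 is drawn as a single bond on both sides of the arrow. At the saddle point the reacting atoms form a ring of five atoms.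

The product `CS[C@H:2]1[CH2:9][O:3][N:7]=[C:4]1c1ccccc1Cl` holds a new five-membered ring, closed by the new bonds C4-C2 and O3-C9, and it carries no formal charges. C4 now bears the chlorophenyl group and a double bond to N7, while C2 is a stereocentre, drawn in one configuration.

The geometries come from B3LYP-D3(BJ)/def2-SVP; the barriers, electronic energies in the gas phase, count from the separated molecules. From B3LYP-D3(BJ)/def2-SVP to B3LYP-D3(BJ)/def2-TZVP this step's barrier goes from 11.9 kcal/mol to 15.5 kcal/mol: by +3.6 kcal/mol. Of its class 1,453 steps are computed alike: for them that move has a median of +2.9 kcal/mol, and eight of ten lie between +2.1 kcal/mol and +4.0 kcal/mol: this step lies inside that span. What to allow for on a next step of this class computed alike: 1.1 kcal/mol around the barrier at B3LYP-D3(BJ)/def2-SVP with the class's median added, as in eight of ten or more of these steps. For this step too the sum came within the allowance: 14.8 kcal/mol, 0.7 kcal/mol from its barrier at B3LYP-D3(BJ)/def2-TZVP.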